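Consider the structures as drawn: `Br/[C:3](=[CH:2]\CCCC[CH:1]=[CH2:9])[CH:8]=[CH2:4]>>Br[C:3]1=[CH:8][CH2:4][CH2:9][C@@H:1]2CCCC[C@@H:2]21`. A bromine atom sits on C3, which is joined to C2 by a double bond and to C8 by a single bond. C8 carries a hydrogen and a double bond to the terminal methylene carbon C4. C2 carries a hydrogen and a chain of four methylene groups, and that chain ends at C1, whose double bond leads to the terminal methylene carbon C9. The reacting alkene is therefore tied to the bromine-bearing unit through this chain.

Two bonds form, C2-C1 and C4-C9, so a six-membered ring closes through C3, C8, C4, C9, C1 and C2. C3-C8 rises to a double bond, while C2-C3, C8-C4 and C1-C9 each drop to a single bond. The chain and the new C2-C1 bond make up a second six-membered ring, and the bromine atom stays on C3. As drawn, from left to right, this step is an intramolecular Diels-Alder reaction.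

The saddle point and the minima on both sides were optimised at B3LYP-D3(BJ)/def2-SVP. In the calculation, the ring fusion at the saddle point is cis. Single points at ωB97X-D/def2-SVP and ωB97X-D/def2-TZVP were then taken on those geometries. How high is the barrier at each of the three levels, and how far do the two single-point values lie from the value at the geometry's own level?

Here the level is B3LYP-D3(BJ)/def2-SVP in the gas phase, energies are told in electronic energy and a barrier is measured from the reactant at its lowest located minimum, save where something else is named. The calculation on the optimised structures arrives at a barrier of 20.9 kcal/mol above the reactant at its lowest located minimum, in electronic energy at B3LYP-D3(BJ)/def2-SVP in the gas phase. The next single point yields a barrier of 24.6 kcal/mol above the reactant at its lowest located minimum, in electronic energy at ωB97X-D/def2-SVP//B3LYP-D3(BJ)/def2-SVP in the gas phase. The remaining single point yields a barrier of 27.7 kcal/mol above the reactant at its lowest located minimum, in electronic energy at ωB97X-D/def2-TZVP//B3LYP-D3(BJ)/def2-SVP in the gas phase.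

Now the reaction energies, taken in the same sequence. Between the two minima the calculation places a -42.5 kcal/mol reaction energy between the reactant and the product, each at its lowest located minimum, in electronic energy at B3LYP-D3(BJ)/def2-SVP in the gas phase. The next entry is a -50.8 kcal/mol reaction energy between the reactant and the product, each at its lowest located minimum, in electronic energy at ωB97X-D/def2-SVP//B3LYP-D3(BJ)/def2-SVP in the gas phase. The remaining entry is a -44.4 kcal/mol reaction energy between the reactant and the product, each at its lowest located minimum, in electronic energy at ωB97X-D/def2-TZVP//B3LYP-D3(BJ)/def2-SVP in the gas phase.

Now the differences between the barriers. With B3LYP-D3(BJ)/def2-SVP as the reference, ωB97X-D/def2-SVP//B3LYP-D3(BJ)/def2-SVP gives a barrier, counted from the reactant at its lowest located minimum, that is 3.7 kcal/mol higher, in electronic energy in the gas phase. Taking the remaining level in turn, with B3LYP-D3(BJ)/def2-SVP as the reference, ωB97X-D/def2-TZVP//B3LYP-D3(BJ)/def2-SVP gives a barrier, counted from the reactant at its lowest located minimum, that is 6.8 kcal/mol higher, in electronic energy in the gas phase.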